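I start with what is drawn. The first molecule is `CC(=O)/[CH:9]=[N+:7](/C)[O-:1]`. C9 carries an acetyl group and is doubly bonded to N7. N7 bears a methyl group and a formal positive charge. O1 sits on N7 with a formal negative charge. The second molecule is `COC(=O)[CH:5]=[CH2:2]`. C5 carries the methyl ester group, and C2 is the bare methylene end.

Two bonds form: C9-C5 forms, and O1-C2 forms. C9-N7 drops to a single bond. C5-C2 drops to a single bond. The product is `COC(=O)[C@H:5]1[C@@H:9](C(C)=O)[N:7](C)[O:1][CH2:2]1`, a five-membered ring with acetyl and ester groups on neighbouring carbons. At the transition state the reacting atoms form a ring of five atoms, and the approach is exo.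

How high is the climb? The forecaster reasoned that the acetyl group on C9 makes the first molecule a poorer nucleophilic partner for this alkene. It reasoned that both partners are then short of electrons, so the barrier should sit above that of a simpler case. The placing of the two groups on adjacent carbons was expected to push it up further. For the reaction energy, the forecaster argued that two new sigma bonds paid for by two pi bonds should release a good deal of energy. It thought that the lost conjugation of the acetyl group and the adjacent groups would trim this somewhat.

Now I need a convention: energies are given in electronic energy at ωB97M-V/def2-TZVP//B3LYP-D3(BJ)/def2-SVP in the gas phase, unless something else is named, and a barrier is counted from the separated molecules. With that fixed, the saddle point stands at a barrier of 8.5 kcal/mol in electronic energy above the separated molecules at ωB97M-V/def2-TZVP//B3LYP-D3(BJ)/def2-SVP in the gas phase. On the height of the climb, the blind forecast of 17.0 kcal/mol for the barrier in electronic energy above the separated molecules at ωB97M-V/def2-TZVP//B3LYP-D3(BJ)/def2-SVP in the gas phase came out 8.5 kcal/mol too high. The product side comes out as a -30.8 kcal/mol reaction energy in electronic energy between the separate, relaxed molecules of the two sides at ωB97M-V/def2-TZVP//B3LYP-D3(BJ)/def2-SVP in the gas phase. The blind forecast of -25.0 kcal/mol for the reaction energy in electronic energy between the separate, relaxed molecules of the two sides at ωB97M-V/def2-TZVP//B3LYP-D3(BJ)/def2-SVP in the gas phase came out 5.8 kcal/mol too high.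

I change the kind of energy, one step at a time. With vibrations in the ground state counted, I get a barrier of 9.9 kcal/mol in electronic energy with zero-point energy above the separated molecules at ωB97M-V/def2-TZVP//B3LYP-D3(BJ)/def2-SVP in the gas phase. The thermal step leads to a barrier of 9.2 kcal/mol in enthalpy above the separated molecules at ωB97M-V/def2-TZVP//B3LYP-D3(BJ)/def2-SVP in the gas phase. The free energy of activation is the free-energy gap between the saddle point and the chosen starting point, the quantity that enters a rate expression. Here it is a barrier of 23.8 kcal/mol in free energy (harmonic, 1 atm) above the separated molecules at ωB97M-V/def2-TZVP//B3LYP-D3(BJ)/def2-SVP in the gas phase. Treating the low modes differently gives a barrier of 24.1 kcal/mol in free energy (low modes after Grimme, 1 atm) above the separated molecules at ωB97M-V/def2-TZVP//B3LYP-D3(BJ)/def2-SVP in the gas phase. Changing the standard state as well leaves a barrier of 22.2 kcal/mol in free energy (low modes after Grimme, 1 M) above the separated molecules at ωB97M-V/def2-TZVP//B3LYP-D3(BJ)/def2-SVP in the gas phase.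

Next I keep the geometries and change the level: the barrier in electronic energy above the separated molecules in the gas phase, always with the saddle point and the minima on both sides as optimised at B3LYP-D3(BJ)/def2-SVP, comes to 3.9 kcal/mol at B3LYP-D3(BJ)/def2-SVP, 14.3 kcal/mol at B3LYP/6-31G(d), 9.7 kcal/mol at B3LYP-D3(BJ)/def2-TZVP, 7.5 kcal/mol at PBE0-D3(BJ)/def2-TZVP and 8.5 kcal/mol at ωB97M-V/def2-TZVP. Against the geometry's own level, in electronic energy in the gas phase, the change from B3LYP-D3(BJ)/def2-SVP to B3LYP/6-31G(d)//B3LYP-D3(BJ)/def2-SVP raises the barrier, counted from the separated molecules, by 10.4 kcal/mol. Likewise, in electronic energy in the gas phase, the change from B3LYP-D3(BJ)/def2-SVP to B3LYP-D3(BJ)/def2-TZVP//B3LYP-D3(BJ)/def2-SVP raises the barrier, counted from the separated molecules, by 5.9 kcal/mol. And in electronic energy in the gas phase, the change from B3LYP-D3(BJ)/def2-SVP to PBE0-D3(BJ)/def2-TZVP//B3LYP-D3(BJ)/def2-SVP raises the barrier, counted from the separated molecules, by 3.7 kcal/mol.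

The medium is what remains. For toluene, going from the gas phase to the SMD (solvation model based on density) continuum model of toluene at B3LYP-D3(BJ)/def2-SVP, in electronic energy, raises the barrier, counted from the separated molecules, by 2.1 kcal/mol. For acetonitrile, going from the gas phase to the SMD (solvation model based on density) continuum model of acetonitrile at B3LYP-D3(BJ)/def2-SVP, in electronic energy, raises the barrier, counted from the separated molecules, by 2.4 kcal/mol.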